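All four paths start from the same two molecules, the diene `C[C:1]([CH:3]=[CH2:4])=[CH2:2]` and the nitroalkene `C[C:9]([N+](=O)[O-])=[CH2:6]`. In the diene, C1 bears a methyl group and is bonded to the methylene end C2 and to C3, and C3 is bonded to the other methylene end, C4. In the nitroalkene, C9 bears both a methyl group and the nitro group, and C6 is an unsubstituted methylene carbon. Every path joins the two ends of the diene to the two carbons of the nitroalkene, and in every path the reacting atoms form a ring of six atoms at the transition state. Each product is a cyclohexene in which C3-C1 rises to a double bond, while C1-C2, C3-C4 and C6-C9 drop to single bonds.

The fork has two branches, each of which splits again. The meta paths pair the atoms as follows: C4-C6 forms and C2-C9 forms, as in `C[C:1]([CH:3]=[CH2:4])=[CH2:2].C[C:9]([N+](=O)[O-])=[CH2:6]>>C[C:1]1=[CH:3][CH2:4][CH2:6][C@@:9](C)([N+](=O)[O-])[CH2:2]1`. The para paths pair them the other way round: C4-C9 forms and C2-C6 forms, as in `C[C:1]([CH:3]=[CH2:4])=[CH2:2].C[C:9]([N+](=O)[O-])=[CH2:6]>>C[C:1]1=[CH:3][CH2:4][C@@:9](C)([N+](=O)[O-])[CH2:6][CH2:2]1`. Each pairing can be reached through an exo or an endo transition state, which gives exo meta, endo meta, exo para and endo para. Three questions are open. Which of the two new bonds has come further at each saddle point? How far along its path does each saddle point lie? How high is each barrier?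

Geometry comes before energy. For what follows, the bond orders are of Wiberg's kind, in the IAO basis, at B3LYP-D3(BJ)/def2-SVP. The optimised saddle point of the exo meta path has lengths of 2.10 Å for C4-C6 and 2.46 Å for C2-C9 at the transition state of the exo meta path. In bond-order terms, C4-C6 has covered 43% of the way to its product bond order, while C2-C9 has covered 24% of the way to its product bond order. The endo meta path makes the same two bonds, and here C4-C6 at the transition state of the endo meta path, 2.08 Å, is shorter than C2-C9, 2.50 Å. As to progress, C4-C6 has covered 44% of the way to its product bond order at the transition state of the endo meta path, and C2-C9 has covered 22% of the way to its product bond order.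

The para paths bring C6 to the other end of the diene. In the exo para structure, C2-C6 at the transition state of the exo para path, 2.08 Å, is shorter than C4-C9, 2.51 Å. Correspondingly, at the transition state of the exo para path, C4-C9 is less advanced than C2-C6. The endo para saddle point shows lengths of 2.54 Å for C4-C9 and 2.08 Å for C2-C6 at the transition state of the endo para path, and at the transition state of the endo para path, C4-C9 is less advanced than C2-C6. In each of the four structures one new bond involves the methylene carbon C6 and the other the substituted carbon C9. On the position of the saddle points along their paths, the transition state is early in all four paths.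

The barriers need a common convention: the level is ωB97M-V/def2-TZVP//B3LYP-D3(BJ)/def2-SVP in the gas phase and the energies are given in electronic energy, unless something else is named; a barrier is counted from the separated molecules. The exo meta path has a barrier on the exo meta path of 18.3 kcal/mol in electronic energy above the separated molecules at ωB97M-V/def2-TZVP//B3LYP-D3(BJ)/def2-SVP in the gas phase. The endo meta path comes to a barrier on the endo meta path of 17.3 kcal/mol in electronic energy above the separated molecules at ωB97M-V/def2-TZVP//B3LYP-D3(BJ)/def2-SVP in the gas phase. Among the two exo paths, the barrier in electronic energy above the separated molecules at ωB97M-V/def2-TZVP//B3LYP-D3(BJ)/def2-SVP in the gas phase on the exo para path, 18.0 kcal/mol, and that on the exo meta path, 18.3 kcal/mol, are about the same. The endo para path shows a barrier on the endo para path of 16.6 kcal/mol in electronic energy above the separated molecules at ωB97M-V/def2-TZVP//B3LYP-D3(BJ)/def2-SVP in the gas phase. Within the para pairing, going from the exo para path to the endo para path lowers the barrier in electronic energy above the separated molecules at ωB97M-V/def2-TZVP//B3LYP-D3(BJ)/def2-SVP in the gas phase by 1.4 kcal/mol, from 18.0 kcal/mol to 16.6 kcal/mol. Over all four members the computed values span a range of 1.7 kcal/mol between the lowest and the highest value of the barrier in electronic energy above the separated molecules at ωB97M-V/def2-TZVP//B3LYP-D3(BJ)/def2-SVP in the gas phase in the series.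

Do the products tell the paths apart? The two meta paths end in the same drawn structure, `CC1=CCC[C@@](C)([N+](=O)[O-])C1`, and the two para paths end in `CC1=CC[C@@](C)([N+](=O)[O-])CC1` and `CC1=CC[C@](C)([N+](=O)[O-])CC1`. These last two are mirror images, and each path gives both enantiomers of its product. The energies of reaction come out as follows, in rising order of the reaction energy in electronic energy between the separate, relaxed molecules of the two sides at ωB97M-V/def2-TZVP//B3LYP-D3(BJ)/def2-SVP in the gas phase: the endo meta path, -50.5 kcal/mol, and the exo meta path, -50.5 kcal/mol, and the exo para path, -50.4 kcal/mol, and the endo para path, -50.3 kcal/mol, about the same. The small gap between the two para values can only come from the conformers computed.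

What remains is the pair of endo paths, which differ in the pairing of the atoms. For these two, the barrier in electronic energy above the separated molecules at ωB97M-V/def2-TZVP//B3LYP-D3(BJ)/def2-SVP in the gas phase of the endo meta path and that of the endo para path lie 0.7 kcal/mol apart, which counts as about the same. As a verdict, the endo para path and the endo meta path lie too close to name a winner.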